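The bonds that form and break in this step appear in the following drawing: `[CoH:5]<-1(<-[C-]#[O+])(<-[C-:4]#[O+])(<-[CH:2]([C@@H]2OC(/C=C/c3ccc(Br)cc3)=N[C@H]2CO)=[CH2:1]1)<-[P:3](c1ccccc1)(c1ccccc1)c1ccccc1>>[Co:5](<-[P:3](c1ccccc1)(c1ccccc1)c1ccccc1)(<-[C-:4]#[O+])(<-[C-]#[O+])[CH2:1][CH2:2][C@H]1[C@H](CO)N=C(/C=C/c2ccc(Br)cc2)O1`. C2-H5 forms, and Co5-H5 and Co5-C2 pass into an agostic contact. The change drawn is an insertion of an alkene into a cobalt-hydrogen bond that gives the linear alkyl.

Reading the start of the drawing, the metal carries a hydride, H5, and a side-on alkene, C1-C2. C1 is the terminal methylene carbon, and C2 carries an oxazoline ring, which in turn bears a hydroxymethyl group and a bromostyryl group. At the start Co5 holds triphenylphosphine and two carbon monoxide ligands. P3 is the phosphorus atom of the phosphine, and C4 is the labelled carbonyl carbon. An arrow in the drawing shows a ligand atom that lends electrons to the metal, and neighbouring carbons with arrows are held side-on as one unit. At the end of the drawing, C1 is bonded to Co5, and C2 carries the former H5 and the oxazoline ring, whose substituents take no part in the change.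

Behind both geometries and energies stands a neural network potential named OrbMol v2; OrbMol v2 imitates ωB97M-V/def2-TZVPD, and a small network taught at this level on similar steps corrected energies and geometries alike.

The drawing leaves several matters open. Does the metal keep any hold on the migrating hydrogen once the alkyl has formed? It is not drawn, but at the end H5 and C2 are still held by Co5, an agostic contact. How does the alkene stand towards the hydride before the step begins? The alkene starts lined up with the bond from Co5 to H5. Where does the phosphine sit on the metal during the step? On Co5, P3 starts opposite H5, and at the end it still stands opposite H5. Which spin state applies along the path? All three points were computed with paired spins, as a singlet. Did the calculation cover several ligand arrangements around cobalt? One arrangement of the ligands was computed. Did the styryl alkene or the ring compete for the hydride? No other reactive group of the molecule was tested.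

The shape along the path begins with the new bond. C2-H5 is 1.65 Å in the transition structure and 1.23 Å in the product form. The two contacts that H5 and C2 keep with the metal come next. In the reactant form Co5-H5 is 1.47 Å, at the transition state 1.49 Å, in the product form 1.63 Å. In the reactant form Co5-C2 is 2.17 Å, at the transition state 2.13 Å, in the product form 2.14 Å. The carbon framework of the former alkene follows. C2-C1 measures 1.40 Å at the saddle point, against 1.37 Å in the reactant form and 1.47 Å in the product form. Co5-C1 runs from 2.08 Å at the saddle to 1.97 Å in the product form. The ancillary ligands complete the picture. Co5-P3 is 2.20 Å in the reactant form, 2.17 Å at the transition state and 2.13 Å in the product form. Co5-C4 measures 1.79 Å at the transition state, against 1.76 Å in the reactant form and 1.82 Å in the product form.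

Numbers mean gas-phase electronic energy, counted from the starting form. The path crosses a saddle point 1.6 kcal/mol above the start. One initial conformer lies behind the barrier. The second minimum sits 2.6 kcal/mol below the first. The same profile gives 4.2 kcal/mol for the reverse step. One barrier of the step, forward or back, is near the error of the method. Zero-point energy is left out of the electronic energies, while a hydrogen moves in this step. The calculation did not choose which carbon ends on cobalt; the drawing set it.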